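Student: Which bonds have to be made and broken in `C[CH2:8]CC(N)(O)[CH:6]=[O:4]>>C[CH:8]1CC(N)(O)[CH:6]1[OH:4]`, and what does the barrier of this step come to?

Tutor: C8-C6 and O4-H8 have to be made, C8-H8 has to be broken, and C6-O4 drops to a single bond. A carbon-carbon bond forms, a hydrogen-oxygen bond forms, a carbon-hydrogen bond breaks and a carbon-oxygen double bond becomes a single bond: this step and the other members of its class, steps that start from one molecule, taken from two public data sets and computed anew, share this pattern of bonds. The class takes in which changing bonds share an atom and leaves out all else in a structure; in size the members go up to 10 non-hydrogen atoms.

Let us take the drawing slowly. The reactant is one open chain of five carbons, and it has no ring. At one end of the chain stands the aldehyde group, where C6 is doubly bonded to O4 and bears one hydrogen. The carbon bonded to C6 bears an amino group and a hydroxyl group. A methylene group joins that carbon to C8. C8 is itself a methylene carbon: it bears the methyl group at the other end of the chain, and H8 is one of its two hydrogens. In the chain, C8 and C6 stand three bonds apart. At the saddle point the reacting atoms C8, C6, O4 and H8 form a ring of four atoms. The product is an isomer of the reactant, and the new C8-C6 bond closes a ring of four carbons in it. C6 now bears a hydroxyl group made of O4 and the former H8, along with its one hydrogen, and C8 bears the methyl group and one hydrogen.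

One level throughout, B3LYP-D3(BJ)/def2-SVP, gas phase, geometries and harmonic frequencies included; in this class one molecule passes through the saddle point; each barrier is taken from the minimum at the reactant end of the path. At absolute zero the vibrations still hold energy, the zero-point energy; its change up to the saddle point corrects the electronic barrier. -3.2 kcal/mol: that is the correction of this step, whose barrier is 84.6 kcal/mol in electronic energy and 81.4 kcal/mol with zero-point energy. The class is counted over 96 steps: their median correction is -3.5 kcal/mol, and four in five of them fall between -4.5 kcal/mol and -2.6 kcal/mol; the step told here lies inside that range. On a further step of the class take 3.5 kcal/mol off the electronic barrier and keep a margin of 1.0 kcal/mol: that held in at least four of five counted steps. What the median correction gives here, 81.1 kcal/mol, misses the computed 81.4 kcal/mol by 0.3 kcal/mol: inside the margin.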